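Bonds to make and break in `COC(=O)[N-:6][N+:8](C)=[CH2:4].OC[C:5]#[CH:3]>>COC(=O)[N:6]1[N:8](C)[CH2:4][C:5](CO)=[CH:3]1`: C4-C5 and N6-C3 are the new ones, and no bond is drawn as breaking outright. The step drawn here, read from left to right, is a 1,3-dipolar cycloaddition of an azomethine imine to an alkyne.

Notes on the partners. The first, `[CH2:4]=[N+:8](C)[N-:6]C(=O)OC`, is neutral overall, with formal charges on two adjacent nitrogens: N8 carries the plus and N6 the minus. N8 also bears a methyl group and is double-bonded to C4, a methylene end. N6 bears a methoxycarbonyl group, attached through its carbonyl carbon. The second, `[CH:3]#[C:5]CO`, is propargyl alcohol: C3 is the terminal alkyne carbon, with its hydrogen, and C5 is the internal alkyne carbon, bearing the hydroxymethyl group. Two order changes go with the new bonds: C4-N8 drops to a single bond, and C5-C3 goes from triple to double as drawn. The product, `COC(=O)[N:6]1[CH:3]=[C:5](CO)[CH2:4][N:8]1C`, is a neutral five-membered ring with no formal charges, in which C4 is a methylene between N8 and C5, and the hydroxymethyl carbon C5 is double-bonded to C3, the ring carbon on N6.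

Each barrier stands above the separated molecules; a solvent model enters by single points alone, on the geometries optimised in the gas phase; every barrier here is an electronic energy at B3LYP-D3(BJ)/def2-SVP. This step has a barrier of 5.1 kcal/mol in a conductor-like polarizable continuum model of acetonitrile and one of 4.1 kcal/mol in the SMD (solvation model based on density) continuum model of acetonitrile: the change of model shifts the barrier by -1.0 kcal/mol. Looking at all 207 counted steps of this class, a median shift of -0.7 kcal/mol is found, and a span of -1.3 kcal/mol to -0.3 kcal/mol for eight of ten; this step is one of the counted; it lies within that span. If a further step of this class is in question, to get the barrier in the SMD model of acetonitrile, take 0.7 kcal/mol off the one in the conductor-like model of acetonitrile; the margin on that is 0.6 kcal/mol (so far does the span reach from its median); the margin is on the shift alone, not on how true either model is; the margin of this class is larger than half of its median shift (0.6 kcal/mol against 0.7 kcal/mol): in eight of ten counted steps the barrier shifts the same way, by -1.3 kcal/mol at one end and -0.3 kcal/mol at the other. This step's barrier by the rule is 5.1 kcal/mol less 0.7 kcal/mol, which is 4.4 kcal/mol; the barrier computed in the SMD model of acetonitrile is 4.1 kcal/mol; the two lie 0.3 kcal/mol apart, inside the margin; with nothing taken off the gap would be 1.0 kcal/mol.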